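`NC(=O)[CH:6]=[CH2:7].COc1ccc([C:8](=[O:5])[O:9][OH:1])cc1`

The reacting carbons C6 and C7 form a double bond: C6 carries a primary amide group and C7 is a methylene end. In the partner, the terminal peroxy oxygen O1 bears H1 and is joined through O9 to C8. C8 also holds the carbonyl oxygen O5 and a benzene ring with a para methoxy group. The step as drawn is `NC(=O)[CH:6]=[CH2:7].COc1ccc([C:8](=[O:5])[O:9][OH:1])cc1>>NC(=O)[C@H:6]1[CH2:7][O:1]1.COc1ccc([C:8]([OH:5])=[O:9])cc1`. C7-O1, C6-O1 and H1-O5 form, while O1-H1 and O1-O9 break. C7-C6 and C8-O5 drop to single bonds, and O9-C8 rises to a double bond. The step drawn here, read from left to right, is an epoxidation of an alkene by a peracid (the Prilezhaev reaction).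

The forecaster reasoned that the amide group would drain electron density from the double bond. That should make the alkene a poorer nucleophile toward the electrophilic oxygen. The forecaster reasoned that the para methoxy group would slightly weaken that oxygen's electrophilicity. Both effects should raise the barrier. The forecaster also reasoned that the weak oxygen-oxygen bond and the carbon-carbon pi bond would give way to two strong carbon-oxygen bonds and a carboxylic acid. The step should therefore be exothermic.

How high is the climb? The level is ωB97M-V/def2-TZVP//B3LYP-D3(BJ)/def2-SVP in the gas phase, the energies are given in electronic energy and a barrier is counted from the separated molecules, unless something else is named. The saddle point, with the amide carbonyl group s-trans to the reacting double bond, carries a 25.7 kcal/mol barrier at ωB97M-V/def2-TZVP//B3LYP-D3(BJ)/def2-SVP in the gas phase, in electronic energy, above the separated molecules. The blind forecast of 19.5 kcal/mol for the barrier in electronic energy above the separated molecules at ωB97M-V/def2-TZVP//B3LYP-D3(BJ)/def2-SVP in the gas phase turned out 6.2 kcal/mol too low.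

Now the kinds of energy, starting from electronic energy. With zero-point energy the calculation arrives at a 25.6 kcal/mol barrier at ωB97M-V/def2-TZVP//B3LYP-D3(BJ)/def2-SVP in the gas phase, in electronic energy with zero-point energy, above the separated molecules. The enthalpy counterpart is a 25.4 kcal/mol barrier at ωB97M-V/def2-TZVP//B3LYP-D3(BJ)/def2-SVP in the gas phase, in enthalpy, above the separated molecules. In free energy the harmonic treatment gives a 37.0 kcal/mol barrier at ωB97M-V/def2-TZVP//B3LYP-D3(BJ)/def2-SVP in the gas phase, in free energy (harmonic, 1 atm), above the separated molecules. The other standard state yields a 35.1 kcal/mol barrier at ωB97M-V/def2-TZVP//B3LYP-D3(BJ)/def2-SVP in the gas phase, in free energy (harmonic, 1 M), above the separated molecules. The treatment of low modes after Grimme places each vibration's entropy between that of a harmonic oscillator and that of a free rotor, closer to the rotor the softer the vibration, and leaves zero-point energy and enthalpy harmonic. With it the calculation reaches a 38.8 kcal/mol barrier at ωB97M-V/def2-TZVP//B3LYP-D3(BJ)/def2-SVP in the gas phase, in free energy (low modes after Grimme, 1 atm), above the separated molecules. The same treatment at the other standard state comes to a 36.9 kcal/mol barrier at ωB97M-V/def2-TZVP//B3LYP-D3(BJ)/def2-SVP in the gas phase, in free energy (low modes after Grimme, 1 M), above the separated molecules.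

The next question is what other levels make of the same structures. Keeping the structures of the saddle point and of the minima on both sides as B3LYP-D3(BJ)/def2-SVP gave them, the barrier in electronic energy above the separated molecules in the gas phase is 13.9 kcal/mol at B3LYP-D3(BJ)/def2-SVP, 18.8 kcal/mol at PBE0-D3(BJ)/def2-TZVP, 22.9 kcal/mol at ωB97X-D/6-311+G(d,p), 24.0 kcal/mol at ωB97X-D/def2-SVP and 25.7 kcal/mol at ωB97M-V/def2-TZVP. Each can be set against the level of the geometry. In electronic energy in the gas phase, the change from B3LYP-D3(BJ)/def2-SVP to PBE0-D3(BJ)/def2-TZVP//B3LYP-D3(BJ)/def2-SVP raises the barrier, counted from the separated molecules, by 4.9 kcal/mol. Next, in electronic energy in the gas phase, the change from B3LYP-D3(BJ)/def2-SVP to ωB97X-D/6-311+G(d,p)//B3LYP-D3(BJ)/def2-SVP raises the barrier, counted from the separated molecules, by 9.0 kcal/mol. Likewise, in electronic energy in the gas phase, the change from B3LYP-D3(BJ)/def2-SVP to ωB97X-D/def2-SVP//B3LYP-D3(BJ)/def2-SVP raises the barrier, counted from the separated molecules, by 10.1 kcal/mol.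

The step leads to the epoxide `NC(=O)[C@H]1CO1` and the acid `COc1ccc(C(=O)O)cc1`. The path shows a -57.1 kcal/mol reaction energy at ωB97M-V/def2-TZVP//B3LYP-D3(BJ)/def2-SVP in the gas phase, in electronic energy, between the minima at the two ends of the path. The same path carries a -57.7 kcal/mol reaction energy at B3LYP-D3(BJ)/def2-SVP in the gas phase, in electronic energy, between the minima at the two ends of the path. The two sides show a -50.5 kcal/mol reaction energy at ωB97M-V/def2-TZVP//B3LYP-D3(BJ)/def2-SVP in the gas phase, in electronic energy, between the separate, relaxed molecules of the two sides. The blind forecast of -50.0 kcal/mol for the reaction energy in electronic energy between the separate, relaxed molecules of the two sides at ωB97M-V/def2-TZVP//B3LYP-D3(BJ)/def2-SVP in the gas phase turned out 0.5 kcal/mol too high, which counts as a hit.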